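`C[C@@:9](c1ccc(Br)cc1)([CH2:1][CH:6]=[CH2:3])[CH:2]=[CH2:5]`

Start with the ring in which the bonds change: at the saddle point it holds six atoms, C9, C1, C6, C3, C5 and C2, taken in turn around a chair, in the step `C[C@@:9](c1ccc(Br)cc1)([CH2:1][CH:6]=[CH2:3])[CH:2]=[CH2:5]>>C/[C:9](c1ccc(Br)cc1)=[CH:2]\[CH2:5][CH2:3][CH:6]=[CH2:1]`. What has to be known about the structures? C9 carries a methyl group, a bromophenyl group, a vinyl arm through C2 and C5, and an allyl arm through C1, C6 and C3. C3-C5 forms and C1-C9 breaks. C6-C1 rises to a double bond, C9-C2 rises to a double bond, C3-C6 drops to a single bond and C2-C5 drops to a single bond. The step drawn here, read from left to right, is a Cope rearrangement.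

A careful reader now asks what this step costs, and at which level of theory that cost is stated. The saddle point and the minima on both sides were optimised at B3LYP-D3(BJ)/def2-SVP, and every other level named below is a single point on those structures. Unless something else is named, barriers are counted from the reactant at its lowest located minimum and given in electronic energy, in the gas phase, at B3LYP-D3(BJ)/def2-SVP. How high does the saddle point stand? The calculation gives a barrier of 28.7 kcal/mol at B3LYP-D3(BJ)/def2-SVP in the gas phase, in electronic energy, above the reactant at its lowest located minimum. And where does the product stand? Its place comes out as a reaction energy of -5.8 kcal/mol at B3LYP-D3(BJ)/def2-SVP in the gas phase, in electronic energy, between the reactant and the product, each at its lowest located minimum.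

Do these two numbers belong to the step, or to the level? The structures stay as they are, and the level alone changes. Take B3LYP/def2-SVP next. This set of structures now yields a barrier of 30.8 kcal/mol at B3LYP/def2-SVP//B3LYP-D3(BJ)/def2-SVP in the gas phase, in electronic energy, above the reactant at its lowest located minimum. For the product side it yields a reaction energy of -9.1 kcal/mol at B3LYP/def2-SVP//B3LYP-D3(BJ)/def2-SVP in the gas phase, in electronic energy, between the reactant and the product, each at its lowest located minimum. How far apart are the two barriers? With B3LYP-D3(BJ)/def2-SVP as the reference, B3LYP/def2-SVP//B3LYP-D3(BJ)/def2-SVP gives a barrier, counted from the reactant at its lowest located minimum, that is 2.1 kcal/mol higher, in electronic energy in the gas phase.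

What of PBE0-D3(BJ)/def2-SVP? Here the step has a barrier of 31.1 kcal/mol at PBE0-D3(BJ)/def2-SVP//B3LYP-D3(BJ)/def2-SVP in the gas phase, in electronic energy, above the reactant at its lowest located minimum. The product side comes with a reaction energy of -6.0 kcal/mol at PBE0-D3(BJ)/def2-SVP//B3LYP-D3(BJ)/def2-SVP in the gas phase, in electronic energy, between the reactant and the product, each at its lowest located minimum. What is the distance from the starting barrier? With B3LYP-D3(BJ)/def2-SVP as the reference, PBE0-D3(BJ)/def2-SVP//B3LYP-D3(BJ)/def2-SVP gives a barrier, counted from the reactant at its lowest located minimum, that is 2.4 kcal/mol higher, in electronic energy in the gas phase.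

And if the basis set alone changes, to PBE0-D3(BJ)/def2-TZVP? The saddle point then stands at a barrier of 30.4 kcal/mol at PBE0-D3(BJ)/def2-TZVP//B3LYP-D3(BJ)/def2-SVP in the gas phase, in electronic energy, above the reactant at its lowest located minimum. The product side stands at a reaction energy of -5.9 kcal/mol at PBE0-D3(BJ)/def2-TZVP//B3LYP-D3(BJ)/def2-SVP in the gas phase, in electronic energy, between the reactant and the product, each at its lowest located minimum. Measured from the starting barrier, with B3LYP-D3(BJ)/def2-SVP as the reference, PBE0-D3(BJ)/def2-TZVP//B3LYP-D3(BJ)/def2-SVP gives a barrier, counted from the reactant at its lowest located minimum, that is 1.7 kcal/mol higher, in electronic energy in the gas phase.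

Two levels remain to be questioned. What does M06-2X/def2-TZVP report? It assigns the step a barrier of 34.0 kcal/mol at M06-2X/def2-TZVP//B3LYP-D3(BJ)/def2-SVP in the gas phase, in electronic energy, above the reactant at its lowest located minimum. It assigns the product side a reaction energy of -4.1 kcal/mol at M06-2X/def2-TZVP//B3LYP-D3(BJ)/def2-SVP in the gas phase, in electronic energy, between the reactant and the product, each at its lowest located minimum. What is the shift here? With B3LYP-D3(BJ)/def2-SVP as the reference, M06-2X/def2-TZVP//B3LYP-D3(BJ)/def2-SVP gives a barrier, counted from the reactant at its lowest located minimum, that is 5.3 kcal/mol higher, in electronic energy in the gas phase.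

And the last one: how high does the saddle point stand now? The answer is a barrier of 36.6 kcal/mol at ωB97M-V/def2-TZVP//B3LYP-D3(BJ)/def2-SVP in the gas phase, in electronic energy, above the reactant at its lowest located minimum. For the product side the answer is a reaction energy of -3.3 kcal/mol at ωB97M-V/def2-TZVP//B3LYP-D3(BJ)/def2-SVP in the gas phase, in electronic energy, between the reactant and the product, each at its lowest located minimum. And the shift? With B3LYP-D3(BJ)/def2-SVP as the reference, ωB97M-V/def2-TZVP//B3LYP-D3(BJ)/def2-SVP gives a barrier, counted from the reactant at its lowest located minimum, that is 7.9 kcal/mol higher, in electronic energy in the gas phase.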